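`COC(=O)[N-:9][N+:3](C)=[CH2:7].COC[C:6]#[CH:8]>>COC[C:6]1=[CH:8][CH2:7][N:3](C)[N:9]1C(=O)OC`

`COC(=O)[N-:9][N+:3](C)=[CH2:7].Fc1ccc([C:6]#[CH:8])cc1>>COC(=O)[N:9]1[N:3](C)[CH2:7][CH:8]=[C:6]1c1ccc(F)cc1`

One class holds both reactions shown: taken from left to right as drawn, either one is a 1,3-dipolar cycloaddition of an azomethine imine to an alkyne.

Swap one group and you have the other reaction: the methoxymethyl member carries a methoxymethyl group on C6 of the alkyne, and the 4-fluorophenyl member carries a 4-fluorophenyl group on that same carbon. On the left-hand side of each stand two molecules. One is the azomethine imine, the same in both members: C7 is a methylene end joined by a double bond to N3, N3 carries a methyl group and a formal plus charge, and N9, bonded to N3, carries a formal minus charge and the methyl ester group. The other is the terminal alkyne, with C6 triple-bonded to C8 and one hydrogen on C8. On the right-hand side of each stands one molecule with no formal charges, built around a five-membered ring. That ring holds N3, N9, C6, C8 and C7, each bonded to the next, with C7 closing back to N3. Two bonds are new in both members: C7-C8 forms and N9-C6 forms. C7-N3 drops to a single bond, and C8-C6 drops to a double bond. The changed group sits directly on C6, an atom whose bonds change, on both sides: on the alkyne carbon on the left, and on the ring carbon bonded to N9 on the right. In the methoxymethyl member a methylene carbon is bonded to C6, with the oxygen next along and a methyl group beyond it. In the 4-fluorophenyl member a carbon of the benzene ring is bonded to C6, and the fluorine stands further off, at the opposite end of that ring.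

Lower means more negative or less positive, and a lower member is named only where the two differ by more than 1.0 kcal/mol; what is compared throughout is the electronic reaction energy at B3LYP-D3(BJ)/def2-SVP; the structures of reactants and products were optimised once, in the gas phase, and both media use them; for both members the reaction energy is taken between the separate, relaxed molecules of the two sides, right-hand side less left-hand side. The methoxymethyl member's reaction energy in the gas phase amounts to -70.1 kcal/mol, the 4-fluorophenyl member's to -66.1 kcal/mol; the difference comes to 4.0 kcal/mol, and the lower value belongs to the methoxymethyl member. In a conductor-like polarizable continuum model of toluene the methoxymethyl member shows a reaction energy of -66.3 kcal/mol, the 4-fluorophenyl member one of -63.2 kcal/mol; the methoxymethyl member's reaction energy is the lower of the two, by 3.1 kcal/mol. The 4-fluorophenyl member's reaction energy less the methoxymethyl member's equals the energy of an exchange on paper, in which the 4-fluorophenyl member's reaction runs forwards and the methoxymethyl member's backwards. The step from the gas phase to the conductor-like model of toluene changes the reaction energy of the methoxymethyl member by +3.8 kcal/mol and that of the 4-fluorophenyl member by +2.9 kcal/mol; the difference reads +4.0 kcal/mol in the gas phase and +3.1 kcal/mol in the conductor-like model of toluene and so changes by 0.9 kcal/mol. The count for this class covers 263 pairs built from 257 reactions: signs aside, the median is 3.1 kcal/mol for a reaction energy's shift and 0.3 kcal/mol for a difference's change, and 0.7 kcal/mol bounds the change in eight pairs out of ten; ranking is possible in the gas phase for 197 pairs: in the conductor-like model of toluene the ranking comes out the same in 191, opposite in none, too close to call in 6; the pairs counted for the class include this pair. For one more pair from the class, take the difference as it stands in the gas phase and use that value in the conductor-like model of toluene: eight pairs out of ten stay within 0.7 kcal/mol; the lower member stays the lower in 191 of 197 pairs that can be ranked; a difference changes by 0.3 kcal/mol in the median, a reaction energy on its own shifts by 3.1 kcal/mol: at least twice as much; what is measured is the change of medium, not the error of the continuum model. This pair's own difference changes by 0.9 kcal/mol between the two settings, outside the rule's 0.7 kcal/mol; and the methoxymethyl member keeps the lower reaction energy from the gas phase to the conductor-like model of toluene.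

How often such an estimate holds was counted on some computed cases of the class; for further cases it may hold less often.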